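The question: for the step `C[C:8](O/[N:1]=[C:2](/C)N)=[CH2:6]>>C[C@:8]12O[N:1]1[C@@:2](C)(N)[CH2:6]2`, how high is the barrier, and how far does that number differ from one level of theory to the next?

Two bonds have to be made, C2-C6 and C8-N1. Two bonds stay in place with a change of order: C8-C6 drops to a single bond, and C2-N1 drops to a single bond. In the reactant, C8 carries a methyl group, the oxygen and the methylene end C6. C2 carries a methyl group and the amino group and is doubly bonded to N1, and N1 is tied to the same oxygen. In the product, C8, N1 and the oxygen make up a three-membered ring, and C8, N1, C2 and C6 make up a four-membered ring. At the saddle point the reacting atoms form a ring of four atoms.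

The saddle point and the minima on both sides were optimised at B3LYP-D3(BJ)/def2-SVP in gas phase, and every other level is a single point on those geometries. For the energies, the level is B3LYP-D3(BJ)/def2-SVP in the gas phase and the energies are given in electronic energy, unless something else is named; a barrier is counted from the minimum at the reactant end of the path.

What does the dispersion term do to the barrier? What does the change to M06-2X/def2-TZVP do, and what does the change to ωB97M-V/def2-TZVP do? And what barrier stands at each level?

The dispersion term comes first: at B3LYP-D3(BJ)/def2-SVP, in electronic energy, the D3(BJ) dispersion term lowers the barrier, counted from the minimum at the reactant end of the path, by 2.3 kcal/mol. Then the change to the next level: in electronic energy in the gas phase, the change from B3LYP-D3(BJ)/def2-SVP to M06-2X/def2-TZVP//B3LYP-D3(BJ)/def2-SVP lowers the barrier, counted from the minimum at the reactant end of the path, by 1.2 kcal/mol. The remaining change reads the same way: in electronic energy in the gas phase, the change from B3LYP-D3(BJ)/def2-SVP to ωB97M-V/def2-TZVP//B3LYP-D3(BJ)/def2-SVP lowers the barrier, counted from the minimum at the reactant end of the path, by 3.2 kcal/mol.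

Now the barriers themselves, in the same order. The climb to the saddle point comes out as a barrier of 76.4 kcal/mol in electronic energy above the minimum at the reactant end of the path at B3LYP-D3(BJ)/def2-SVP in the gas phase. The first single point gives a barrier of 78.7 kcal/mol in electronic energy above the minimum at the reactant end of the path at B3LYP/def2-SVP//B3LYP-D3(BJ)/def2-SVP in the gas phase. The second single point gives a barrier of 75.2 kcal/mol in electronic energy above the minimum at the reactant end of the path at M06-2X/def2-TZVP//B3LYP-D3(BJ)/def2-SVP in the gas phase. The third single point gives a barrier of 73.2 kcal/mol in electronic energy above the minimum at the reactant end of the path at ωB97M-V/def2-TZVP//B3LYP-D3(BJ)/def2-SVP in the gas phase.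

The two ends of the path can be set against each other in the same way. The step has a reaction energy in electronic energy between the minima at the two ends of the path at B3LYP-D3(BJ)/def2-SVP in the gas phase that comes to 26.6 kcal/mol. The first single point yields a reaction energy in electronic energy between the minima at the two ends of the path at B3LYP/def2-SVP//B3LYP-D3(BJ)/def2-SVP in the gas phase that comes to 28.3 kcal/mol. The second single point yields a reaction energy in electronic energy between the minima at the two ends of the path at M06-2X/def2-TZVP//B3LYP-D3(BJ)/def2-SVP in the gas phase that comes to 20.6 kcal/mol. The third single point yields a reaction energy in electronic energy between the minima at the two ends of the path at ωB97M-V/def2-TZVP//B3LYP-D3(BJ)/def2-SVP in the gas phase that comes to 18.9 kcal/mol.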